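An acetyl group sits on one reacting carbon and a tert-butyl group on another in `CC(=O)[C:3]#[N+:8][S-:4].CC(C)(C)[C:5]#[CH:7]>>CC(=O)[c:3]1[n:8][s:4][cH:7][c:5]1C(C)(C)C`. As drawn, from left to right, this step is a 1,3-dipolar cycloaddition of a nitrile sulfide to an alkyne.

The left-hand molecule, `CC(=O)[C:3]#[N+:8][S-:4]`, has three reacting atoms in a row: C3, N8 and S4. C3 carries the carbonyl carbon of the acetyl group as its one substituent, and a triple bond joins it to N8. N8 bears a formal positive charge and has no group of its own. S4 bears a formal negative charge and stands at the end of the row, bonded to N8 alone. The partner, `[CH:7]#[C:5]C(C)(C)C`, has a carbon-carbon triple bond between C5 and C7. C5 carries the tert-butyl group, a quaternary carbon with three methyl groups, attached directly to the reacting atom. C7 carries one hydrogen and nothing else.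

The acetyl-bearing carbon of one molecule meets the tert-butyl-bearing carbon of the other: C3-C5 forms, and at the other end of the pair S4-C7 forms. That makes two new bonds, and nothing breaks. C3-N8 is drawn triple on the left and as a ring bond on the right, and C5-C7 is drawn the same way. The product, `CC(=O)[c:3]1[n:8][s:4][cH:7][c:5]1C(C)(C)C`, has a new five-membered ring of C3, N8, S4, C7 and C5, and the formal charges are gone. C3 bears the acetyl group, C5 the tert-butyl group and C7 its hydrogen.

Electronic energies in the gas phase, barriers from the separated molecules; both levels on geometries from B3LYP-D3(BJ)/def2-SVP. This step's barrier is 7.7 kcal/mol at B3LYP-D3(BJ)/def2-SVP and 10.7 kcal/mol at B3LYP-D3(BJ)/def2-TZVP: it moves by +3.0 kcal/mol. For that change the class's median is +2.4 kcal/mol over 298 steps computed alike; eight of ten lie between +1.8 kcal/mol and +3.4 kcal/mol; this step lies inside that span. For a next step of this class computed alike: add the class's median to the barrier at B3LYP-D3(BJ)/def2-SVP and allow for 1.0 kcal/mol: so near the sum came to the barrier at B3LYP-D3(BJ)/def2-TZVP in eight of ten or more of these steps. On this step itself 7.7 kcal/mol with the median added gives 10.1 kcal/mol, 0.6 kcal/mol from the 10.7 kcal/mol at B3LYP-D3(BJ)/def2-TZVP: within that allowance.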